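In `COC(=O)[C:9]#[N+:1][S-:2].CC(C)(C)C(=O)[CH:8]=[CH2:5]>>COC(=O)[C:9]1=[N:1][S:2][C@H:8](C(=O)C(C)(C)C)[CH2:5]1` the bonds to be made are C9-C5 and S2-C8, and the bonds to lose order are C9-N1 and C5-C8; nothing between the drawn atoms breaks outright. One partner is `COC(=O)[C:9]#[N+:1][S-:2]`. Its reacting chain runs C9, N1, S2: C9 carries the methyl ester group and is joined to N1 by a triple bond, N1 bears a formal positive charge, and S2, bonded to N1 alone, bears a formal negative charge. The other partner is `CC(C)(C)C(=O)[CH:8]=[CH2:5]`, with a double bond C5-C8: C5 is the methylene end and holds two hydrogens, while C8 holds one hydrogen and the carbonyl carbon of a tert-butyl ketone. The two ends of the chain are C9 and S2, and the two ends of the double bond are C5 and C8. As drawn, C9 links to the methylene carbon C5, and S2 links to the ketone-bearing carbon C8. The product `COC(=O)[C:9]1=[N:1][S:2][C@H:8](C(=O)C(C)(C)C)[CH2:5]1` is a five-membered ring holding one nitrogen, one sulfur and three carbons. Read atom by atom, C9-N1 drops to a double bond and C5-C8 drops to a single bond. N1 now has a double bond to C9 and a single bond to S2 and bears no formal charge; S2 has single bonds to N1 and C8 and bears none either. C5 stands as a methylene between C8 and C9, and C8, with S2, C5, the ketone group and one hydrogen on it, is a stereocentre, drawn as one configuration. All of this is drawn as a single step, from the two partners to the ring. What remains is how high its saddle point stands.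

No structure was relaxed in a solvent: each number there rests on single points at the gas-phase geometries and is set against the gas phase; energies are electronic, at B3LYP-D3(BJ)/def2-SVP, the barrier counted from the complex of the two partners; 0.5 kcal/mol or less counts as about the same. The calculation gives this step a barrier of 9.6 kcal/mol in the gas phase. In the conductor-like model acetonitrile lowers the barrier by 2.1 kcal/mol and toluene lowers it by 1.1 kcal/mol. In SMD acetonitrile lowers the barrier by 1.6 kcal/mol and toluene lowers it by 0.8 kcal/mol. The conductor-like model and SMD lie within 0.5 kcal/mol of each other in the barrier, for each solvent. The methyl ester group on C9 and the ketone group on C8 come through the step unchanged as drawn. The charges are IAO charges. The labelled atoms are C9, N1 and S2 of the ester-bearing partner and C5 and C8 of the ketone-bearing partner: at them C9-C5 and S2-C8 form, C9-N1 drops to a double bond and C5-C8 drops to a single bond. At the transition state the labelled atoms bear 0.13 e more charge, signs aside, than at the reactant end of the path. Take 100 steps computed alike whose labelled atoms bear over 0.10 e more charge, signs aside, at the transition state: acetonitrile in the conductor-like model lowers the barrier in 71 of them, leaves it about the same in 20 and raises it in 9; this step is among the 71 with the lower barrier; in SMD acetonitrile lowers this step's barrier.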